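Look at what has to be made and broken in `C[N-:4][N+:1]#[C:9]c1ccc(Cl)cc1.FC(F)(F)[N:8]=[CH2:3]>>C[N:4]1[N:1]=[C:9](c2ccc(Cl)cc2)[N:8](C(F)(F)F)[CH2:3]1`: C9-N8 and N4-C3 form, and no bond breaks. The step drawn here, read from left to right, is a 1,3-dipolar cycloaddition of a nitrile imine to an imine. Now read the rest of the drawing with me. C9-N1 is drawn triple on the left and double on the right, and N8-C3 drops to a single bond. N4 bears a formal negative charge and N1 a formal positive one on the left, and the product shows neither charge. A ring of five atoms closes: N4, N1, C9, N8 and C3.

Who brings what? Here, partner A is `C[N-:4][N+:1]#[C:9]c1ccc(Cl)cc1`, which bears N1, N4 and C9, and partner B is `[CH2:3]=[N:8]C(F)(F)F`, which bears C3 and N8. What sits on the reacting atoms? N4 carries a methyl group, C9 a chlorophenyl ring and N8 the trifluoromethyl group, while C3 is a methylene end. So you have three questions to take along. How long are the new bonds at the saddle point? How far has each one come? Which partner gives electrons to the other?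

Go to the transition state. In the optimised structure, C9-N8 at the transition state, 2.41 Å, is longer than N4-C3, 2.14 Å. A word on the measure of progress: bond orders are Wiberg bond orders in the IAO basis and charges are IAO charges, at B3LYP-D3(BJ)/def2-SVP. In the calculation, C9-N8 stands at 16% of its change in bond order at the transition state, and N4-C3 stands at 29% of its change in bond order. And the bonds that the partners bring along? The saddle point has C9-N1 with a bond order of 2.14 and N8-C3 with a bond order of 1.60. Where does this point lie between the two ends of the path? The transition state is early.

Which partner gives electrons? Partner A has given up 0.20 e of charge at the transition state, and partner B has taken up 0.20 e of charge at the transition state. What about the frontier orbitals? The gap from the HOMO of partner A to the LUMO of partner B at B3LYP-D3(BJ)/def2-SVP, 4.3 eV, is smaller than the gap from the HOMO of partner B to the LUMO of partner A at B3LYP-D3(BJ)/def2-SVP, 6.7 eV.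

Now to energies: unless something else is named, an energy here is an electronic energy at M06-2X/def2-TZVP on geometries from B3LYP-D3(BJ)/def2-SVP in the gas phase and a barrier is counted from the separated molecules. What does it cost to bend each partner into shape? The electronic distortion energy of partner A at B3LYP-D3(BJ)/def2-SVP in the gas phase, 10.4 kcal/mol, is larger than that of partner B, 5.7 kcal/mol. Against that cost stands an electronic interaction energy of -23.5 kcal/mol between the two distorted partners at the transition state at B3LYP-D3(BJ)/def2-SVP in the gas phase.

How high is the barrier, then? The calculation gives a barrier of -2.7 kcal/mol above the separated molecules, in electronic energy at M06-2X/def2-TZVP//B3LYP-D3(BJ)/def2-SVP in the gas phase. Beside it stands a barrier of 4.0 kcal/mol above the complex of the two partners, in electronic energy at M06-2X/def2-TZVP//B3LYP-D3(BJ)/def2-SVP in the gas phase. The separated molecules first bind to a complex that lies 6.7 kcal/mol below them; the saddle point lies above that complex and below the separated molecules: hence the minus sign. And where does the step end? The ring closes with a -62.3 kcal/mol reaction energy between the separate, relaxed molecules of the two sides, in electronic energy at M06-2X/def2-TZVP//B3LYP-D3(BJ)/def2-SVP in the gas phase.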